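What happens, bond by bond, when these two react: `C/[N+:6]([O-:3])=[CH:1]/C#N.C/[N:8]=[CH:7]/CC(F)(F)F>>C[N:6]1[O:3][N:8](C)[C@H:7](CC(F)(F)F)[C@@H:1]1C#N`?

Let us go slowly and begin with the drawing. In `C/[N+:6]([O-:3])=[CH:1]/C#N`, C1 carries the cyano group and one hydrogen, and it is double-bonded to N6. N6 bears a methyl group and a positive charge, and it is also bonded to O3, which bears the negative charge. In `C/[N:8]=[CH:7]/CC(F)(F)F`, C7 carries a methylene group that leads on to the trifluoromethyl group, and it is double-bonded to N8, which bears a methyl group of its own.

As drawn, from left to right, this step is a 1,3-dipolar cycloaddition of a nitrone to an imine. This way round is one of two ways in which these two partners could add; calculation alone does not settle which way such partners take in an experiment.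

Now compare the two sides. The product is drawn as `C[N:6]1[O:3][N:8](C)[C@H:7](CC(F)(F)F)[C@@H:1]1C#N`. The new bonds are C1-C7 and O3-N8, so a ring of five atoms closes, running N6, O3, N8, C7, C1. The double bonds C1-N6 and C7-N8 each drop to a single bond. The formal charges on N6 and O3 are gone from the drawing. The ring holds three heteroatoms in a row, N6, O3 and N8, and the cyano group and the methylene group stand on neighbouring ring atoms, C1 and C7.

That is all the drawing can tell us, so we turn to the calculation. Here the level is B3LYP-D3(BJ)/def2-SVP in the gas phase, energies are told in electronic energy and a barrier is measured from the complex of the two partners, save where something else is named. By bond order is meant the Wiberg bond order in the IAO basis, by charge the IAO charge.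

Keep your eye on C1 and C7, and on O3 and N8, the atoms of the two new bonds: once 25% of the stretch of the path in which the bonds change lies behind, the electronic energy at B3LYP-D3(BJ)/def2-SVP in the gas phase has come to 22.1 kcal/mol above the complex of the two partners; C1-C7 measures 2.37 Å (bond order 0.14), O3-N8 measures 2.33 Å (0.11).

Where does the transition state lie? 56% of the stretch of the path in which the bonds change lies before the transition state. Look at the same atoms, C1, C7, O3 and N8, at that point: once 56% of the stretch of the path in which the bonds change lies behind, the electronic energy at B3LYP-D3(BJ)/def2-SVP in the gas phase has come to 32.0 kcal/mol above the complex of the two partners; C1-C7 measures 1.95 Å (bond order 0.53), O3-N8 measures 2.07 Å (0.38).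

How high is the barrier? The calculation finds a 32.0 kcal/mol barrier at B3LYP-D3(BJ)/def2-SVP in the gas phase, in electronic energy, above the complex of the two partners, and beside it a 34.7 kcal/mol barrier at ωB97M-V/def2-TZVP//B3LYP-D3(BJ)/def2-SVP in the gas phase, in electronic energy, above the complex of the two partners.

How far have the two forming bonds come at the transition state, taken on average? At the transition state the two forming bonds stand, on average, at 49% of their change in bond order; under 40% counts as early and over 60% as late, so it is central; the per cent of the stretch measures something else, the place on the way. There the reacting atoms form a ring of five atoms, and the arrangement is endo. The path has a single stage.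

The path goes on beyond the point at 56% of the stretch of the path in which the bonds change: the energy there is still 17.1 kcal/mol above the minimum at the product end of the path. For the step as a whole, the calculation gives a 14.9 kcal/mol reaction energy at B3LYP-D3(BJ)/def2-SVP in the gas phase, in electronic energy, between the minima at the two ends of the path.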